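A: At the reactant end of the path the chain is open: `COC(=O)C[C:5]#[N+:6][CH-:1][C:2](C#N)=[CH2:4]>>COC(=O)C[C:5]1=[N:6][CH:1]=[C:2](C#N)[CH2:4]1`.

B: Take me along the left side, atom by atom.

A: C5 carries a methylene group that leads to the ester group, and C5 is triple-bonded to N6, which bears the formal plus charge. N6 is joined to C1, a carbon with one hydrogen and the formal minus charge. C1 is joined to C2, which holds the cyano group and is double-bonded to C4, a methylene end.

B: Which atoms are the two ends of this chain?

A: C5 and C4. Three atoms lie between them: N6, C1 and C2.

B: And the right side?

A: A ring of five atoms: C5, N6, C1, C2 and C4. C5-C4 is the one new bond, and it closes the ring. C2-C4 drops to a single bond, and C1-C2 rises to a double bond. C5-N6 is drawn as a double bond on this side. The cyano group stays on C2, and the methylene group with the ester stays on C5.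

B: What has become of the formal charges?

A: The right side is drawn with none.

B: What do we call this step?

A: As drawn, from left to right, this step is a 1,5-electrocyclisation of a C-vinyl nitrile ylide.

B: Settle the terms with me, then we walk the path.

A: For this step, energies are given in electronic energy at B3LYP-D3(BJ)/def2-SVP in the gas phase and a barrier is counted from the minimum at the reactant end of the path, unless something else is named. Also, by bond order is meant the Wiberg bond order in the IAO basis, by charge the IAO charge. Along the path the bonds change in one stage.

B: Where do C5 and C4 stand at the opening point of the stretch, and what is the energy there?

A: Once 2% of the stretch of the path in which the bonds change lies behind, the electronic energy at B3LYP-D3(BJ)/def2-SVP in the gas phase has come to 8.1 kcal/mol above the minimum at the reactant end of the path; C5-C4 measures 2.80 Å (bond order 0.14).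

B: How high is the barrier?

A: The calculation gives a barrier that comes to 11.4 kcal/mol in electronic energy above the minimum at the reactant end of the path at B3LYP-D3(BJ)/def2-SVP in the gas phase. Beside it stands a barrier that comes to 9.5 kcal/mol in electronic energy above the minimum at the reactant end of the path at ωB97M-V/def2-TZVP//B3LYP-D3(BJ)/def2-SVP in the gas phase.

B: Where does the transition state lie?

A: The transition state comes at 30% of the stretch of the path in which the bonds change.

B: Is that transition state early or late?

A: Early or late is judged here by the bond order: the forming bond has come 23% of its way at the transition state (early under 40%, late over 60%), which makes it early; the place on the way, in per cent of the stretch, is a second measure.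

B: At what point has C5-C4 made half of its change?

A: C5-C4 has made half of its change by 51% of the stretch of the path in which the bonds change.

B: What are the energy and the length of C5-C4 at the closing point of the stretch?

A: Once 99% of the stretch of the path in which the bonds change lies behind, the electronic energy at B3LYP-D3(BJ)/def2-SVP in the gas phase has come to 31.2 kcal/mol below the minimum at the reactant end of the path; C5-C4 measures 1.64 Å (bond order 0.97). At 99% of that stretch the path is not yet at its end: the energy there lies 14.8 kcal/mol above the minimum at the product end of the path. The step carries a -46.0 kcal/mol reaction energy in electronic energy between the minima at the two ends of the path at B3LYP-D3(BJ)/def2-SVP in the gas phase. B3LYP-D3(BJ)/def2-SVP puts this step's reaction energy too high: on the same geometries ωB97M-V/def2-TZVP gives -53.6 kcal/mol.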